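Notes to self on the ring opening of `C[C@@H:2]1[CH2:7][C:8](=O)[C@@H:1]1C`. Two bonds have to go: C1-C2 breaks and C7-C8 breaks. Nothing new forms between atoms that were unbonded. What is left of the four-membered carbon ring are its other two edges. C1-C8 rises to a double bond, and that fragment leaves as `C[CH:1]=[C:8]=O`, with the carbonyl oxygen still on C8 and a methyl group on C1. C2-C7 rises to a double bond as well, and that fragment leaves as `[CH2:7]=[CH:2]C`, with the methyl group on C2 and C7 as the methylene end. Whole step with labels: `C[C@@H:2]1[CH2:7][C:8](=O)[C@@H:1]1C>>C[CH:1]=[C:8]=O.C[CH:2]=[CH2:7]`.

At the saddle point the reacting atoms C1, C2, C7 and C8 form a ring of four atoms. The saddle point and the minima on both sides of it were optimised once; every other level here is a single point on those structures. Convention for the energies, so I do not have to look it up again: the level is B3LYP-D3(BJ)/def2-SVP in the gas phase and the energies are given in electronic energy, unless something else is named; a barrier is counted from the minimum at the reactant end of the path.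

Questions I want these notes to settle. How high is the climb out of the cyclobutanone? What does switching the level do to that number when the structures stay as they are? What does the step cost between its two end minima?

Shifts come ahead of the absolute values, taking the levels by name. For the same method with the dispersion correction left off: set against B3LYP-D3(BJ)/def2-SVP, B3LYP/def2-SVP//B3LYP-D3(BJ)/def2-SVP moves the barrier, counted from the minimum at the reactant end of the path, by 0.5 kcal/mol, which counts as about the same, both in electronic energy in the gas phase. For the other method with its triple-zeta basis: set against B3LYP-D3(BJ)/def2-SVP, M06-2X/def2-TZVP//B3LYP-D3(BJ)/def2-SVP raises the barrier, counted from the minimum at the reactant end of the path, by 3.1 kcal/mol, both in electronic energy in the gas phase.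

Now the barriers themselves in that sequence: with the saddle point and the minima on both sides kept as optimised at B3LYP-D3(BJ)/def2-SVP, the barrier in electronic energy above the minimum at the reactant end of the path in the gas phase comes to 52.9 kcal/mol at B3LYP-D3(BJ)/def2-SVP, 53.4 kcal/mol at B3LYP/def2-SVP and 56.0 kcal/mol at M06-2X/def2-TZVP.

Reaction energies get their own paragraph, same sequence of levels. Going from the cyclobutanone to the two fragments, the geometry's own level has a reaction energy in electronic energy between the minima at the two ends of the path at B3LYP-D3(BJ)/def2-SVP in the gas phase that comes to 25.1 kcal/mol. Next in line stands a reaction energy in electronic energy between the minima at the two ends of the path at B3LYP/def2-SVP//B3LYP-D3(BJ)/def2-SVP in the gas phase that comes to 23.3 kcal/mol. The remaining single point yields a reaction energy in electronic energy between the minima at the two ends of the path at M06-2X/def2-TZVP//B3LYP-D3(BJ)/def2-SVP in the gas phase that comes to 23.8 kcal/mol.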